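The first thought on seeing `Br[c:8]1o[cH:1][cH:2][cH:7]1.COC(OC)[CH:9]=[O:5]>>COC(OC)[C@@H:9]1[C@@:8]2(Br)O[C@H:1]([CH:2]=[CH:7]2)[O:5]1` was that the furan ring would be a reluctant diene. As drawn, from left to right, this step is a hetero-Diels-Alder reaction of a diene with a heterodienophile. Partner A is `Br[c:8]1[cH:7][cH:2][cH:1]o1`, which bears C1, C2, C7 and C8, and partner B is `COC([CH:9]=[O:5])OC`, which bears O5 and C9.

Read off the drawing, two bonds form, C8-C9 and C1-O5. C8 carries the bromine, and C1 is the other ring carbon joined to the ring oxygen. C9 is the aldehyde carbon, O5 is its oxygen, and the dimethoxymethyl group stands on C9. In the drawn product, C7-C2 rises to a double bond, while C8-C7 and C2-C1 drop to single bonds. C9-O5 drops to a single bond as well, and the old ring oxygen remains as a bridge between C1 and C8.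

The forecaster reasoned that cycloaddition would spend the stabilisation of the furan ring. It reasoned that a carbonyl group without acid activation would be a weak dienophile. The forecaster expected the bromine to draw electron density from the very carbon that must attack C9. It thought the two methoxy groups would make C9 somewhat more electrophilic and would partly compensate. The forecaster concluded that the barrier would stand above that of an ordinary carbocyclic cycloaddition with an electron-poor alkene.

The forecaster reasoned that the polarity of the carbonyl would favour a link between a nucleophilic ring carbon and the electrophilic carbonyl carbon. It expected C8-C9 to be the shorter of the forming bonds at the transition state and C1-O5 to be noticeably longer. The oxygen should be only loosely engaged at that point. The forecaster judged that the transition state would sit roughly midway along the path.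

The calculation starts from the shape of the path: the path runs in one stage, and the saddle point on it carries a single imaginary frequency of 516i cm-1. This transition state is the endo one, and its reacting atoms form a ring of six atoms. Within the imaginary mode, of the stretching of the two forming bonds in the imaginary mode, C8-C9 makes up 58%.

The optimised geometry shows C8-C9 measuring 1.91 Å at the transition state, and the forecast of 2.05 Å for C8-C9 is 0.14 Å longer than the calculated value and counts as a hit. Turning to the carbon-oxygen link, the saddle point has C1-O5 measuring 1.99 Å, and the forecast of 2.30 Å for C1-O5 is 0.31 Å longer than the calculated value. The closed bicycle has C8-C9 measuring 1.57 Å at the product end of the path and C1-O5 measuring 1.45 Å.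

Charges are IAO charges and bond orders are Wiberg bond orders in the IAO basis, at B3LYP-D3(BJ)/def2-SVP. The bond order of C8-C9 at the transition state, 0.55, is larger than that of C1-O5, 0.37. The carbon framework of the old ring shows C7-C2 with a bond order of 1.61 at the transition state, C8-C7 with a bond order of 1.19 and C2-C1 with a bond order of 1.24. The aldehyde unit shows C9-O5 with a bond order of 1.36. For the two forming bonds, C8-C9 has covered 59% of the way to its product bond order, and C1-O5 has covered 41% of the way to its product bond order. On average the two forming bonds stand at 50% of their change in bond order; the blind forecast that the transition state would be central holds: this is a central transition state.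

Between the partners, partner A has given up 0.27 e of charge at the transition state, and partner B has taken up 0.27 e of charge at the transition state. Among the frontier orbitals of the separate molecules, the gap from the HOMO of partner A to the LUMO of partner B at B3LYP-D3(BJ)/def2-SVP, 5.1 eV, is smaller than the gap from the HOMO of partner B to the LUMO of partner A at B3LYP-D3(BJ)/def2-SVP, 6.8 eV.

The energies come next. What follows is electronic energy at M06-2X/def2-TZVP on geometries from B3LYP-D3(BJ)/def2-SVP in the gas phase, with each barrier counted from the separated molecules, wherever nothing else is named. Between the two sides of the step the calculation has a 0.4 kcal/mol reaction energy at M06-2X/def2-TZVP//B3LYP-D3(BJ)/def2-SVP in the gas phase, in electronic energy, between the separate, relaxed molecules of the two sides. Bending each partner into its saddle-point shape has a price, and the electronic distortion energy of partner A at B3LYP-D3(BJ)/def2-SVP in the gas phase, 28.2 kcal/mol, is larger than that of partner B, 18.3 kcal/mol. Against that price stands an electronic interaction energy of -26.5 kcal/mol between the two distorted partners at the transition state at B3LYP-D3(BJ)/def2-SVP in the gas phase.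

The climb itself comes out as a 19.9 kcal/mol barrier at B3LYP-D3(BJ)/def2-SVP in the gas phase, in electronic energy, above the separated molecules. The second figure for the same climb is a 22.9 kcal/mol barrier at M06-2X/def2-TZVP//B3LYP-D3(BJ)/def2-SVP in the gas phase, in electronic energy, above the separated molecules. The blind forecast of 33.0 kcal/mol for the barrier in electronic energy above the separated molecules at M06-2X/def2-TZVP//B3LYP-D3(BJ)/def2-SVP in the gas phase lies 10.1 kcal/mol over the calculated value.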